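`C[C:3]1=[C:7](c2ccc(C(F)(F)F)cc2)[CH2:2][O:8][S@@:4](=O)[CH2:9]1`

Groups off the drawing: C3 carries a methyl group, C7 carries a phenyl ring with a trifluoromethyl group para to the point of attachment, and C3 and C7 share the ring double bond. The reaction as drawn is `C[C:3]1=[C:7](c2ccc(C(F)(F)F)cc2)[CH2:2][O:8][S@@:4](=O)[CH2:9]1>>C[C:3]([C:7](c1ccc(C(F)(F)F)cc1)=[CH2:2])=[CH2:9].O=[S:4]=[O:8]`. The step drawn here, read from left to right, is a retro-hetero-Diels-Alder loss of sulfur dioxide from a sultine to a diene.

The reactant `C[C:3]1=[C:7](c2ccc(C(F)(F)F)cc2)[CH2:2][O:8][S@@:4](=O)[CH2:9]1` is a six-membered ring; going around it, the atoms are C3, C7, C2, O8, S4 and C9. C2 and C9 are methylene carbons, each with two hydrogens and no other substituent. C2 links C7 to the ring oxygen O8, and C9 links C3 to the sulfur S4. The sulfur bears one further oxygen outside the ring, doubly bonded, and it is drawn as a stereocentre with a defined configuration.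

Now the changes. Two bonds break: C9-S4 and C2-O8. C9-C3 rises to a double bond, C7-C2 rises to a double bond, and O8-S4 rises to a double bond. C3-C7 drops to a single bond. No hydrogen moves, and the methyl and aryl groups stay where they are. At the saddle point the reacting atoms form a ring of six atoms, and the shape is endo.

The sulfur leaves as `O=[S:4]=[O:8]`, with S4 now bearing two doubly bonded oxygens and no carbon, so the stereocentre is gone. The diene `[CH2:9]=[C:3](C)[C:7](=[CH2:2])c1ccc(C(F)(F)F)cc1` is open-chain, and C9 and C2 are now its terminal methylene ends.

Gas phase, electronic energies, barriers from the reactant at its lowest located minimum; the geometries come from B3LYP-D3(BJ)/def2-SVP. At M06-2X/def2-TZVP this step's barrier is 24.1 kcal/mol, at ωB97M-V/def2-TZVP 23.0 kcal/mol: a move by -1.1 kcal/mol. Over 96 steps of the class, computed alike, that change has a median of -0.4 kcal/mol; its middle eight tenths run from -0.9 kcal/mol to +0.4 kcal/mol: this step lies under the lower end of that span. A small median move, -0.4 kcal/mol: what counts on a next step of this class computed alike is the allowance, 0.8 kcal/mol around the barrier at M06-2X/def2-TZVP with the median added: it held in eight of ten or more of these steps. This step's own sum, 23.7 kcal/mol, misses its barrier at ωB97M-V/def2-TZVP by 0.7 kcal/mol: within the allowance; that allowance is the span's longer side: a step can lie beyond the nearer end of the span and within the allowance; with nothing added the two barriers lie 1.1 kcal/mol apart; this step is one of the 96 steps counted.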